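Start at the reactant end, with every bond still as drawn. The starting material is `C[C:6](=O)[C:2](C)(C)N[C:4](N)=[O:8]`. C2 is the quaternary carbon: it carries two methyl groups, the acetyl carbon C6 and the nitrogen of a urea. That nitrogen is bonded to C4, the urea carbonyl carbon, which also holds an amino group and the double bond to O8. The product is `C[C:6](=O)[O:8][C:4]1(N)N[C:2]1(C)C`. In it the acetyl group sits on O8 as an acetate, and C2, the nitrogen and C4 make a three-membered ring.

Reading one drawing against the other gives the list of changes. C2-C6 breaks, which frees the acetyl group from the quaternary carbon. C6-O8 forms, which hands that acetyl group to the urea oxygen. C2-C4 forms, which closes the small ring. C4-O8 drops to a single bond. The reacting atoms C2, C6, O8 and C4 make up a ring of four atoms at the transition state.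

Three things are open. Does the acetyl shift go hand in hand with the ring closure, or does one run in front of the other? Where on the way does the top of the hill lie? And how high is that hill?

Two conventions are needed to follow the molecule along: bond orders are Wiberg bond orders in the IAO basis and charges are IAO charges, and what follows is electronic energy at B3LYP-D3(BJ)/def2-SVP in the gas phase wherever nothing else is named, with each barrier counted from the minimum at the reactant end of the path.

The place to look at the start of the stretch is the gap between the acetyl carbon and the urea oxygen, next to the bond that still ties the acetyl group to C2. The calculation finds that at 1% of the stretch of the path in which the bonds change the electronic energy at B3LYP-D3(BJ)/def2-SVP in the gas phase is 28.1 kcal/mol above the minimum at the reactant end of the path, with C2-C4 at 2.31 Å (bond order 0.01), C6-O8 at 2.18 Å (0.09), C2-C6 at 1.73 Å (0.83).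

Next, look at the midpoint of the stretch and ask the same of each of the three bonds: how long is it, and what is its bond order? There, at 50% of that stretch the energy is 79.6 kcal/mol, with C2-C4 at 2.15 Å (bond order 0.16), C6-O8 at 1.51 Å (0.71), C2-C6 at 2.46 Å (0.27).

The sequence is best read from where each bond passes the midpoint of its own change. For the ring-closing bond, C2-C4 reaches half of its change at 67% of the stretch of the path in which the bonds change. For the bond from the acetyl carbon to oxygen, C6-O8 reaches half of its change at 40% of that stretch. On the order of these two, along the path C2-C4 lags behind C6-O8.

Where is the top? In the computed path the transition state comes at 58% of the stretch of the path in which the bonds change, and judged by how far the bond changes have come, the transition state is late.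

That leaves the height. The climb from the starting urea to the saddle point comes out as an 81.0 kcal/mol barrier in electronic energy above the minimum at the reactant end of the path at B3LYP-D3(BJ)/def2-SVP in the gas phase. A single-point energy on the same geometries yields an 85.9 kcal/mol barrier in electronic energy above the minimum at the reactant end of the path at ωB97M-V/def2-TZVP//B3LYP-D3(BJ)/def2-SVP in the gas phase.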